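A methyl group, an oxygen atom and an allyl chain sit on the selenium atom of the reactant in `C[Se@@:3]([CH2:1][CH:9]=[CH2:7])=[O:8]>>C[Se:3][O:8][CH2:7][CH:9]=[CH2:1]`. As drawn, from left to right, this step is a [2,3]-sigmatropic rearrangement of an allylic sulfoxide or selenoxide (the Mislow-Evans type). In the reactant, Se3 bears the methyl group, which takes part in no bond change, O8 through a drawn double bond, and C1, a methylene carbon. C1 is attached to C9, a carbon with one hydrogen, and C9 is doubly bonded to C7, the methylene end of the chain. The molecule is uncharged as drawn, and Se3 is drawn with a defined configuration. O8 and C7 stand at the two ends of the atom sequence O8, Se3, C1, C9, C7, and no bond joins them in the reactant. Two bonds change outright: the C7-O8 bond forms and the C1-Se3 bond breaks. Three further bonds change their order in the same step. The C9-C1 bond rises to a double bond, the C7-C9 bond drops to a single bond, and the Se3-O8 bond drops to a single bond. At the saddle point the reacting atoms form a ring of five atoms: C1, C9, C7, O8 and Se3. In the product the allyl chain is attached through oxygen: C7 now bears O8, C1 is the new methylene end of the double bond, and Se3 bears the methyl group and O8, with no configuration marked at Se3. On geometries from B3LYP-D3(BJ)/def2-SVP throughout: electronic energies in the gas phase, with barriers from the reactant at its lowest located minimum. 10.0 kcal/mol at B3LYP/def2-SVP, 9.2 kcal/mol at B3LYP-D3(BJ)/def2-SVP: this step's barrier moves by -0.8 kcal/mol between the two. The class's own record, 63 steps computed alike: a median move of -0.8 kcal/mol, eight of ten from -1.4 kcal/mol to 0.0 kcal/mol: this step lies inside that span. The barrier at B3LYP/def2-SVP with the class's median added came within 0.8 kcal/mol of the barrier at B3LYP-D3(BJ)/def2-SVP in eight of ten or more of these steps: allow for as much on a next step of the class. For this step the sum is 9.2 kcal/mol and the barrier at B3LYP-D3(BJ)/def2-SVP 9.2 kcal/mol: 0.0 kcal/mol apart, within the allowance; taken as it is, the barrier at B3LYP/def2-SVP misses that at B3LYP-D3(BJ)/def2-SVP by 0.8 kcal/mol; this step is itself among the 63 steps counted. B3LYP-D3(BJ)/def2-SVP puts this step's barrier too low: on the same geometries ωB97M-V/def2-TZVP gives 17.5 kcal/mol.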